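Question: which bonds have to be made and broken in the step `C/[N:8]=[N+:7](\C)[N-:4]C(=O)C(F)(F)F.c1ccc([C:2]#[CH:6])nc1>>C[N:8]1[N:7](C)[N:4](C(=O)C(F)(F)F)[CH:6]=[C:2]1c1ccccn1`, and what are the molecules on its two sides?

N8-C2 and N4-C6 have to be made, and the drawing shows no bond broken outright: N8-N7 drops to a single bond, and C2-C6, a triple bond on the left, is a double bond on the right.

As drawn, from left to right, this step is a 1,3-dipolar cycloaddition of an azimine to an alkyne.

The azimine `C/[N:8]=[N+:7](\C)[N-:4]C(=O)C(F)(F)F` is an open chain of three nitrogen atoms, with N8, N7 and N4 in a row. N8 is the end that carries a methyl group, and its double bond joins it to N7. N7, the middle atom, carries the second methyl group and the formal positive charge. N4, the other end, is joined to N7 by a single bond, carries the formal negative charge and bears a trifluoroacetyl group, a carbonyl carbon with a trifluoromethyl group on it.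

The alkyne `[CH:6]#[C:2]c1ccccn1` is a pyridine ring with an ethynyl group on the ring carbon next to the ring nitrogen. C2 is the alkyne carbon bonded to that ring carbon; C6 is the terminal alkyne carbon and carries one hydrogen.

The product `C[N:8]1[C:2](c2ccccn2)=[CH:6][N:4](C(=O)C(F)(F)F)[N:7]1C` is one neutral molecule built on a five-membered ring of three nitrogen atoms in a row and two carbon atoms. The ring's one double bond lies between the two carbons, and each ring nitrogen has three single bonds and no formal charge. The methyl-bearing N8 is the neighbour of the pyridine-bearing C2, and the trifluoroacetyl-bearing N4 is the neighbour of C6 with its hydrogen.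

By reaction energy is meant the difference between the separate, relaxed molecules of the two sides; only the level of the energy changes: the geometries are those of B3LYP-D3(BJ)/def2-SVP; all energies are electronic energies in the gas phase.

At B3LYP-D3(BJ)/def2-SVP this step's reaction energy is -68.9 kcal/mol; at B3LYP-D3(BJ)/def2-TZVP it is -58.2 kcal/mol: a shift of +10.7 kcal/mol.

For this class (413 counted steps), shifts run from +7.8 kcal/mol to +11.4 kcal/mol in eight cases of ten, with a median of +9.5 kcal/mol; this step, one of those counted, lies inside that span.

On a further step of the class, the reaction energy at B3LYP-D3(BJ)/def2-TZVP is estimated as the one at B3LYP-D3(BJ)/def2-SVP plus 9.5 kcal/mol, allowing 1.9 kcal/mol (how far the span above reaches from its median); the margin is on the shift between the two levels alone, not on how accurate either level is.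

Worked on this step, -68.9 kcal/mol plus 9.5 kcal/mol makes -59.4 kcal/mol; at B3LYP-D3(BJ)/def2-TZVP the calculation gives -58.2 kcal/mol; the difference, 1.2 kcal/mol, is inside the margin.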